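The first thought on seeing `C/[C:3](C1OCCO1)=[S+:2]\[O-:7].C[CH:6]=[CH2:1]>>C[C@@:3]1(C2OCCO2)[S:2][O:7][CH2:1][C@H:6]1C` is a question: how will the two substituted carbons, C3 and C6, manage to meet? The step drawn here, read from left to right, is a 1,3-dipolar cycloaddition of a sulfine (a thiocarbonyl oxide) to an alkene. To name the players, partner A is `C/[C:3](=[S+:2]\[O-:7])C1OCCO1`, which bears S2, C3 and O7, and partner B is `[CH2:1]=[CH:6]C`, which bears C1 and C6. The drawing settles the bookkeeping. Two bonds form, C3-C6 and O7-C1, while C3-S2 and C6-C1 each drop to a single bond, and the product holds a five-membered ring of C3, S2, O7, C1 and C6. C3 carries a methyl group and a second five-membered ring with two oxygens. C6 carries the methyl group of partner B, and C1 is its methylene end.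

What has to be known? We need the height of the barrier, the lengths of the two forming bonds at the transition state, and the place of that structure along the path.

The forecaster reasoned that pairing the two substituted carbons was awkward. The forecaster argued that C1, the more nucleophilic end, would normally seek the electrophilic carbon C3. From this the forecaster concluded that C3-C6 would lag and stay long at the transition state, and that O7-C1, the more accessible bond, would be further along. The ring group on C3 was thought to offer no useful conjugation. With that group and an unactivated partner B, the barrier should be noticeably higher than for a well-matched pair. The forecaster reasoned that one bond quite advanced and the other only starting would average to a point midway between reactants and product. The forecaster concluded that the transition state would be central.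

Now to the calculation, and to a prior question: is there an intermediate to reckon with? The path has a single stage, and the saddle point has a single imaginary frequency of 446i cm-1. How long is the carbon-carbon bond there? The optimised structure has a C3-C6 distance of 2.25 Å at the transition state. The forecast of 2.45 Å for C3-C6 is 0.20 Å longer than the calculated value. And the carbon-oxygen bond? Here the same structure has an O7-C1 distance of 2.16 Å. The forecast of 2.00 Å for O7-C1 is 0.16 Å shorter than the calculated value.

Those distances mean little without their end points, and the path finishes with a C3-C6 distance of 1.55 Å at the product end of the path and an O7-C1 distance of 1.43 Å. The next yardstick is bond order, and by bond order is meant the Wiberg bond order in the IAO basis, by charge the IAO charge, at B3LYP-D3(BJ)/def2-SVP. How far have the new bonds come? The saddle point has C3-C6 with a bond order of 0.38 at the transition state and O7-C1 with a bond order of 0.35. C3-C6 stands at 39% of its change in bond order, and O7-C1 stands at 36% of its change in bond order. The two forming bonds have made 37% of their change in bond order on average. The blind forecast that the transition state would be central does not hold: this is an early transition state.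

Does the motion across the saddle point favour one of the pair? C3-C6 makes up 55% of the stretching of the two forming bonds in the imaginary mode, and O7-C1 makes up 45% of the stretching of the two forming bonds in the imaginary mode. What of the electrons moving between the molecules? Partner A has taken up 0.10 e of charge at the transition state, and partner B has given up 0.10 e of charge at the transition state.

That leaves the energy, and a sceptic asks first what the numbers refer to: unless something else is named, an energy here is an electronic energy at ωB97M-V/def2-TZVP on geometries from B3LYP-D3(BJ)/def2-SVP in the gas phase, and a barrier is counted from the separated molecules. The transition state computed for this step is the exo one. What lies at the far end of the path? The two sides are separated by a reaction energy of -34.5 kcal/mol in electronic energy between the separate, relaxed molecules of the two sides at ωB97M-V/def2-TZVP//B3LYP-D3(BJ)/def2-SVP in the gas phase. What is paid on the way there? Splitting the climb into its parts, the 19.1 kcal/mol of electronic energy to distort partner A, the 9.9 kcal/mol of electronic energy to distort partner B and the electronic interaction energy of -12.9 kcal/mol between them add up to the barrier of 16.1 kcal/mol in electronic energy above the separated molecules at B3LYP-D3(BJ)/def2-SVP in the gas phase. How much of the height hangs on the choice of method? Across the methods, the barrier in electronic energy above the separated molecules in the gas phase, always with the saddle point and the minima on both sides as optimised at B3LYP-D3(BJ)/def2-SVP, comes to 16.1 kcal/mol at B3LYP-D3(BJ)/def2-SVP, 21.3 kcal/mol at M06-2X/6-311+G(d,p), 27.0 kcal/mol at M06-2X/def2-TZVP, 24.1 kcal/mol at PBE0-D3(BJ)/def2-TZVP and 27.3 kcal/mol at ωB97M-V/def2-TZVP. The blind forecast of 22.0 kcal/mol for the barrier in electronic energy above the separated molecules at ωB97M-V/def2-TZVP//B3LYP-D3(BJ)/def2-SVP in the gas phase lies 5.3 kcal/mol under the calculated value.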